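How close do the two reacting carbons stand at the transition state of this step? The reaction as drawn is `[CH:2]1[C@@H]2[C@@H](CCCC2)CN1C(CCSC(C)=O)=O.[CH2:3]=[CH:6]C#N>>C1CC[C@@H]2[C@H:2]([CH2:3][CH:6]C#N)N(C(=O)CCSC(=O)C)C[C@@H]2C1`. What happens here is an attack of a carbon radical on an alkene that bears an acceptor group. The substrate contains a five-membered ring with one nitrogen, fused to a six-membered carbon ring, and a chain on that nitrogen carries a thioester group. Within the five-membered ring, C2 is the radical carbon, bonded to the ring nitrogen and to a ring-fusion carbon. In the acrylonitrile, C3 is the methylene end of the double bond, and C6 bears the cyano group. One bond forms as drawn, C2-C3, and none breaks. C3-C6 turns into a single bond, and in the product C6 is the radical carbon beside the cyano group.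

Two questions concern the geometry. What separates C2 from C3 at the transition state, and how far has C3-C6 stretched there? For the alkene unit, the calculation gives C3-C6 of length 1.33 Å at the reactant end of the path. Then comes a C2-C3 distance of 2.27 Å at the saddle, next to a C3-C6 distance of 1.36 Å in the transition state. The final pair is a C2-C3 distance of 1.55 Å at the end of the path and a C3-C6 distance of 1.49 Å at the path's end.

Two questions about energy remain: how high does the barrier lie, and where does the step finish? The origin of both energies and geometries is OrbMol v2, a neural network potential. For these energies, barriers count from the two partners' complex, in gas-phase electronic energy. The addition requires a barrier of 7.2 kcal/mol. Its balance is a reaction energy that comes to -18.1 kcal/mol between the minima at either end. The start is one located arrangement of the partners, in one conformer, which need not be the lowest. The potential was fitted to ωB97M-V with def2-TZVPD.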